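Groups at the reacting atoms, straight off the drawing: `C/[N:7]=[N+:5](\C)[N-:4]C(=O)C(F)(F)F.C/[CH:9]=[CH:1]\C>>C[N:7]1[N:5](C)[N:4](C(=O)C(F)(F)F)[C@@H:1](C)[C@H:9]1C`. The azimine is a chain of three nitrogens: N7, N5 and N4. N7 carries a methyl group and is drawn double-bonded to N5. N5 carries another methyl group and the formal plus charge. N4, at the other end of the chain, carries the formal minus charge and an acyl group. The carbonyl carbon of that group is bonded straight to N4 and also carries a trifluoromethyl group, whose carbon is two bonds from N4. The two ends of the chain therefore differ: a methyl group on N7, a trifluoroacetyl group on N4. The alkene has four carbons, and its two methyl groups are drawn on the same side of the double bond. C9 and C1 are alike as drawn, each with one methyl group and one hydrogen, and neither alkene carbon bears anything else.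

As drawn, from left to right, this step is a 1,3-dipolar cycloaddition of an azimine to an alkene.

Now the bookkeeping, atom by atom. N7, one end of the chain, meets C9. N4, the other end, meets C1. N7-C9 forms and N4-C1 forms, and these are the two new bonds of the step. N7-N5 drops to a single bond, and C9-C1 drops to a single bond. Both of those atom pairs stay bonded in the product, so the drawing shows no bond breaking outright. The formal charges on N5 and N4 are gone in the product as drawn. The product is a five-membered ring of three nitrogens and two carbons, with methyl groups on N7, N5, C1 and C9 and the trifluoroacetyl group still on N4. C1 and C9 are stereocentres in the product, each bearing a methyl group, a hydrogen, a ring nitrogen and a ring carbon. The transition state in the calculation has the exo shape.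

How far a bond has come means the share that it has made of its change in Wiberg bond order between the path's two ends; energies are electronic, at B3LYP-D3(BJ)/def2-SVP, in the gas phase, counted from the complex of the two partners. 13.5 kcal/mol up to the saddle point, -28.8 kcal/mol from end to end of the path. The saddle point in numbers: N7-C9 2.04 Å (bond order 0.43) and N4-C1 2.20 Å (bond order 0.32). At the saddle point the two forming bonds have come 39% of their way on the mean; its class, 45 steps computed alike, has a median of 39%, with eight of ten from 35% to 41%: this step lies inside that span. Of these steps the half with a reaction energy of -26.9 kcal/mol or under has its saddle points at a median of 38%, the other half at 40%: in this class the bonds have come less far at the saddle points of the more downhill steps; this step is of the more downhill half. Beside two other classes computed alike, from the most downhill on, each with its median reaction energy and the median of how far the bonds have come at its saddle points: a 1,3-dipolar cycloaddition of a nitrile sulfide to an alkene, 410 steps: -33.6 kcal/mol, 27%; this step's class, 45 steps: -26.9 kcal/mol, 39%; a [1,5]-sigmatropic hydrogen shift, 508 steps: -3.4 kcal/mol, 49%. Eight of ten or more of the steps of this step's class keep within 4 points of its median; allow for as much on a next step of the class; less far the more downhill that next step is. At the more reliable ωB97M-V/def2-TZVP the median reaction energy for the 1,3-dipolar cycloaddition of a nitrile sulfide to an alkene would be about -44 kcal/mol in place of -33.6 kcal/mol.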